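Notes to self on this step. Start at the reactant end of the path, every bond still as drawn in the two separate molecules: `COC(=O)[C:1](C)=[N+:7]=[N-:4].CC(=O)OCC[C:3]#[CH:8]>>COC(=O)[C@:1]1(C)[N:7]=[N:4][CH:8]=[C:3]1CCOC(C)=O`. As drawn, from left to right, this step is a 1,3-dipolar cycloaddition of a diazo compound to an alkyne.

Left side of the arrow. C1 carries a methyl group and the ester group and is double-bonded to N7, and N7 is double-bonded to N4. N7 bears the formal plus charge, N4 the formal minus. In the alkyne, C3 and C8 share a triple bond; C8 carries a hydrogen, and C3 carries a two-carbon chain that ends in the acetate ester.

Right side now. C1, N7, N4, C8 and C3 make a ring of five atoms, and the formal charges are gone. Two bonds form: C1-C3 and N4-C8. The diazo carbon C1 meets the alkyne carbon with the chain, and the end nitrogen N4 meets the alkyne carbon with the hydrogen. C1-N7 drops to a single bond. C3-C8 is triple on the left and double in the ring. C1 ends up with four different groups on it: the methyl group, the ester group, N7 and C3.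

Conventions for these notes: unless the sentence names something else, read every energy as electronic energy at B3LYP-D3(BJ)/def2-SVP in the gas phase and every barrier as measured from the complex of the two partners. Also, by bond order is meant the Wiberg bond order in the IAO basis, by charge the IAO charge.

The two gaps to watch are C1-C3 and N4-C8: once 26% of the stretch of the path in which the bonds change lies behind, the electronic energy at B3LYP-D3(BJ)/def2-SVP in the gas phase has come to 21.2 kcal/mol above the complex of the two partners; C1-C3 measures 2.41 Å (bond order 0.18), N4-C8 measures 2.26 Å (0.22).

Where does the transition state lie? The transition state comes at 35% of the stretch of the path in which the bonds change. How high is it? The calculation gives a barrier of 22.4 kcal/mol at B3LYP-D3(BJ)/def2-SVP in the gas phase, in electronic energy, above the complex of the two partners. Right beside that stands a barrier of 24.6 kcal/mol at ωB97M-V/def2-TZVP//B3LYP-D3(BJ)/def2-SVP in the gas phase, in electronic energy, above the complex of the two partners.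

Do C1-C3 and N4-C8 change together or one after the other? Along the path C1-C3 and N4-C8 change together. Is this transition state early or late? Early or late is judged here by the bond orders: on average the two forming bonds have come 29% of their way at the transition state (early under 40%, late over 60%), which makes it early; the place on the way, in per cent of the stretch, is a second measure.

Now C1-C3 and N4-C8 once more, past the saddle point: once 98% of the stretch of the path in which the bonds change lies behind, the electronic energy at B3LYP-D3(BJ)/def2-SVP in the gas phase has come to 30.0 kcal/mol below the complex of the two partners; C1-C3 measures 1.62 Å (bond order 0.92), N4-C8 measures 1.52 Å (1.03).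

The path goes on beyond the point at 98% of that stretch: the energy there is still 7.5 kcal/mol above the minimum at the product end of the path. For the whole path, the calculation has a -37.5 kcal/mol reaction energy at B3LYP-D3(BJ)/def2-SVP in the gas phase, in electronic energy, between the minima at the two ends of the path.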